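Reading `O=[C:3]1[CH2:6][C:2](c2ccccc2F)=[CH:7][CH2:1][O:8]1>>O=[C:3]=[O:8].Fc1ccccc1[C:2](=[CH2:6])[CH:7]=[CH2:1]` label by label, the bonds that have to go are C6-C3 and C1-O8, and no bond joins atoms that were apart in the starting ring.

The step drawn here, read from left to right, is a retro-hetero-Diels-Alder loss of carbon dioxide from a 3,6-dihydro-2-pyranone to a diene.

As a synthetic chemist I start by walking round the ring. It is six-membered: from C3 to C6, on to C2, C7 and C1, then to O8 and back to C3. C3 is the carbonyl carbon of a cyclic ester. It carries a doubly bonded oxygen outside the ring, and it is tied to the ring oxygen O8 on one side and to the methylene carbon C6 on the other. O8 is bound to a second methylene carbon, C1. The ring's one carbon-carbon double bond is C2-C7. C2 bears the aryl group, a phenyl ring with fluorine on the carbon next to the point of attachment, and it is the one ring atom that carries a carbon group. C7 carries a single hydrogen and links on to C1.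

Now cut the ring at the two marked bonds, and two molecules fall out of it. C3 leaves with O8 and its carbonyl oxygen as carbon dioxide, and O8-C3 rises to a double bond. The four remaining carbons, C6, C2, C7 and C1, stay linked as one open chain, and the double bonds in that chain have to be redrawn. C6-C2 rises to a double bond. C7-C1 rises to a double bond. C2-C7 drops to a single bond. The chain is then a diene with two methylene ends, C6 and C1. C6 and C1 each keep their two hydrogens, C7 keeps its one, and no hydrogen moves in this step. The aryl group stays on C2 with its fluorine in place, and none of its bonds stands among those that change.

Where on the path between these two ends does the saddle point lie?

At B3LYP-D3(BJ)/def2-SVP in the gas phase: electronic energies, counted from the minimum at the reactant end of the path; a bond's progress is the share made of its change in Wiberg bond order between the path's two ends. The step has a barrier of 36.2 kcal/mol and a reaction energy of +1.5 kcal/mol. At the saddle point C6-C3 measures 1.71 Å (bond order 0.68) and C1-O8 measures 2.24 Å (bond order 0.26). There the two breaking bonds have come 51% of their way on the mean; in its class, 409 steps computed alike, the median is 53% and eight of ten lie between 50% and 56%: this step lies at the lower edge of that span, within a point of its end. Cut in two at their median reaction energy, -0.4 kcal/mol, these steps stand so: the half with the lower reaction energies has its saddle points at a median of 53%, the other half at 54%: within a point of each other: in this class the two halves do not part; this step is of the half with the higher reaction energies. From class to class: of the 87 classes computed alike, the third whose median reaction energies are the most downhill (-107.9 kcal/mol to -31.5 kcal/mol) has its classes' saddle points at a median of 27%, the middle third 39%, the third at the uphill end (-9.5 kcal/mol to +39.7 kcal/mol) 51%; this step's class, at -0.4 kcal/mol, is of the last third; for related steps textbooks know this direction, the more downhill the earlier the saddle point, as the Hammond postulate. In 0 of every 100 steps of this step's class the bond that stands in C6-C3's place is further along at the saddle point than the one in C1-O8's, in 100 the other way round; in 0 the two are level or no call can be made; in this step C1-O8 is the further along. Within 3 points of the median of this step's class: there lie eight of ten or more of its steps, and so much a next step of the class has to allow for.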